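The groups at the reacting atoms can be read off the reaction as drawn: `N#Cc1cccc([N+:6](=[CH2:3])[CH-:7]/[CH:2]=[CH:5]\[CH3:1])c1>>N#Cc1cccc([N:6]([CH3:3])/[CH:7]=[CH:2]\[CH:5]=[CH2:1])c1`. As drawn, from left to right, this step is a [1,6] shift of hydrogen from a methyl group, cis to the dipole on the far carbon of the vinyl group, to the methylene end of a vinyl azomethine ylide, giving an N-methyl-1-aminodiene. In the reactant, N6 bears three groups: the methylene carbon C3, joined to it by a double bond; the carbon C7; and an aryl ring with a cyano group meta to N6. The formal charges are drawn as plus on N6 and minus on C7, which carries one hydrogen. From C7 the chain runs to C2, which is doubly bonded to C5. C5 carries the methyl carbon C1, and H1 is one of the three hydrogens on C1. C7 and C1 stand cis across the C5-C2 double bond. In the step, H1-C1 breaks and H1-C3 forms. C1-C5 rises to a double bond, C5-C2 drops to a single bond, C2-C7 rises to a double bond, and N6-C3 drops to a single bond. The product carries no formal charge: C3 is now a methyl group on N6, C1 is a terminal methylene, and N6 and C5 stand cis across the new C2-C7 double bond. The two barriers are taken from the reactant at its lowest located minimum; one level serves throughout, B3LYP-D3(BJ)/def2-SVP in the gas phase, for geometries and harmonic frequencies too; in this class one molecule passes through the saddle point. Zero-point energy is what a molecule's vibrations keep at absolute zero; a barrier takes in its change from starting point to saddle point. The correction of -1.3 kcal/mol carries this step's electronic barrier, 5.1 kcal/mol, to the barrier with zero-point energy, 3.8 kcal/mol. Over 127 counted steps of the class: a median correction of -1.6 kcal/mol, -2.1 kcal/mol to -1.2 kcal/mol for four in five; this step's correction lies inside that range. For a further step of the class: its electronic barrier less 1.6 kcal/mol, margin 0.5 kcal/mol: enough in at least four of five counted steps. For this step the median correction gives 3.5 kcal/mol, the computed barrier 3.8 kcal/mol: a gap of 0.3 kcal/mol, inside the margin.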